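On the left of `O=[c:6]1[o:4][n:1][c:7]([CH2:5]c2ccc(-c3ccco3)cc2)[o:2]1>>O=[C:6]=[O:4].c1coc(-c2ccc([CH2:5][N:1]=[C:7]=[O:2])cc2)c1` stands a ring closed by C6, O4, N1, C7 and O2. C6 carries a carbonyl oxygen outside the ring, and C7 carries the methylene carbon C5. Beyond C5 comes a benzene ring with a furan ring at its para position; neither ring carries a labelled atom, and both stand unchanged on the right.

Which bonds must change? On the right, C5 sits on N1, and the ring is gone. C5-N1 forms, while C5-C7, N1-O4 and C6-O2 break. That makes one bond formed and three broken. C6 leaves with O4 and its carbonyl oxygen, and O4-C6 rises to a double bond. C7 stays with N1 and O2, and C7-O2 rises to a double bond.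

The step drawn here, read from left to right, is a loss of carbon dioxide from a dioxazolone to an isocyanate (the Lossen type).

The saddle point of this step and the minima on both sides were optimised at B3LYP-D3(BJ)/def2-SVP, and every other level here is a single point on those geometries. Two questions are open. How high is the barrier, and how far does that number differ from level to level?

The level is B3LYP-D3(BJ)/def2-SVP in the gas phase and the energies are given in electronic energy, unless something else is named; a barrier is counted from the reactant at its lowest located minimum. The geometry's own level shows a 37.0 kcal/mol barrier in electronic energy above the reactant at its lowest located minimum at B3LYP-D3(BJ)/def2-SVP in the gas phase.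

What does a change of basis set alone give? The single point there shows a 33.6 kcal/mol barrier in electronic energy above the reactant at its lowest located minimum at B3LYP-D3(BJ)/def2-TZVP//B3LYP-D3(BJ)/def2-SVP in the gas phase.

And a change of functional alone, with the basis set kept? This single point shows a 44.8 kcal/mol barrier in electronic energy above the reactant at its lowest located minimum at PBE0-D3(BJ)/def2-SVP//B3LYP-D3(BJ)/def2-SVP in the gas phase.

What if functional and basis set both change? The calculation then arrives at a 41.9 kcal/mol barrier in electronic energy above the reactant at its lowest located minimum at ωB97M-V/def2-TZVP//B3LYP-D3(BJ)/def2-SVP in the gas phase.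

Now the whole step, from the ring to carbon dioxide and the isocyanate: what energy separates the two sides? The geometry's own level gives a reaction energy in electronic energy between the separate, relaxed molecules of the two sides at B3LYP-D3(BJ)/def2-SVP in the gas phase that comes to -38.4 kcal/mol. The change of basis set brings a reaction energy in electronic energy between the separate, relaxed molecules of the two sides at B3LYP-D3(BJ)/def2-TZVP//B3LYP-D3(BJ)/def2-SVP in the gas phase that comes to -42.6 kcal/mol. The change of functional brings a reaction energy in electronic energy between the separate, relaxed molecules of the two sides at PBE0-D3(BJ)/def2-SVP//B3LYP-D3(BJ)/def2-SVP in the gas phase that comes to -32.6 kcal/mol. The remaining single point brings a reaction energy in electronic energy between the separate, relaxed molecules of the two sides at ωB97M-V/def2-TZVP//B3LYP-D3(BJ)/def2-SVP in the gas phase that comes to -35.3 kcal/mol.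

Which way does each change of level shift the barrier of this one saddle point, and by how much? Take the levels in the same order. In electronic energy in the gas phase, the change from B3LYP-D3(BJ)/def2-SVP to B3LYP-D3(BJ)/def2-TZVP//B3LYP-D3(BJ)/def2-SVP lowers the barrier, counted from the reactant at its lowest located minimum, by 3.4 kcal/mol. Next, in electronic energy in the gas phase, the change from B3LYP-D3(BJ)/def2-SVP to PBE0-D3(BJ)/def2-SVP//B3LYP-D3(BJ)/def2-SVP raises the barrier, counted from the reactant at its lowest located minimum, by 7.8 kcal/mol. Finally, in electronic energy in the gas phase, the change from B3LYP-D3(BJ)/def2-SVP to ωB97M-V/def2-TZVP//B3LYP-D3(BJ)/def2-SVP raises the barrier, counted from the reactant at its lowest located minimum, by 4.9 kcal/mol.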